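Look at what sits on the reacting carbons of `[CH2:8]=[CH:1]/[CH:7]=[C:6](\[CH:4]=[CH2:5])c1ccc(C(=O)OC)cc1`. C6 carries the benzene ring, and that ring has a methyl ester para to the chain. C6 also carries the vinyl group C4-C5 and is double-bonded to C7. C7 is joined to C1, and C1 is double-bonded to the methylene C8. C5 and C8 are bare methylene ends with no substituent on either.

The step as drawn is `COC(=O)c1ccc(/[C:6](=[CH:7]/[CH:1]=[CH2:8])[CH:4]=[CH2:5])cc1>>COC(=O)c1ccc([C:6]2=[CH:4][CH2:5][CH2:8][CH:1]=[CH:7]2)cc1`. C8-C5 is the bond that forms, and the drawn product is a six-membered ring with the aryl group on it. C6-C4 and C1-C7 rise to double bonds, while C7-C6, C8-C1 and C4-C5 drop to single bonds. The step drawn here, read from left to right, is a 6 pi electrocyclic ring closure.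

The forecaster reasoned that the new bond and the shift of the double bonds would be coupled through a single cyclic array of electrons. It expected one passage over one transition state, with no intermediate on the path. The forecaster judged that the aryl group on C6 should stabilise both ends of the path comparably and should perturb the barrier only mildly. It expected the para ester to change little, since it assumed little charge separation. The forecaster argued that trading a pi bond for a sigma bond should release energy, and it reasoned that the transition state would lie roughly midway.

What follows is electronic energy at B3LYP-D3(BJ)/def2-SVP in the gas phase, with each barrier counted from the minimum at the reactant end of the path, wherever nothing else is named. Throughout, by bond order is meant the Wiberg bond order in the IAO basis.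

Where does the transition state lie? The transition state comes at 49% of the stretch of the path in which the bonds change. The bond to watch at that point is C8-C5: at 49% of the stretch of the path in which the bonds change, the electronic energy at B3LYP-D3(BJ)/def2-SVP in the gas phase is 19.5 kcal/mol above the minimum at the reactant end of the path, with C8-C5 at 2.26 Å (bond order 0.42).

How high is that point? The calculation gives a barrier of 23.5 kcal/mol above the minimum at the reactant end of the path, in electronic energy at ωB97M-V/def2-TZVP//B3LYP-D3(BJ)/def2-SVP in the gas phase. On the path itself the figure is a barrier of 19.5 kcal/mol above the minimum at the reactant end of the path, in electronic energy at B3LYP-D3(BJ)/def2-SVP in the gas phase. The blind forecast of 27.0 kcal/mol for the barrier in electronic energy above the minimum at the reactant end of the path at B3LYP-D3(BJ)/def2-SVP in the gas phase came out 7.5 kcal/mol too high. On the place of the saddle point, the blind forecast that the transition state would be central holds: early or late is judged here by the bond order: the forming bond has come 41% of its way at the transition state (early under 40%, late over 60%), which makes it central; the place on the way, in per cent of the stretch, is a second measure.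

Then look again at C8-C5: at 95% of the stretch of the path in which the bonds change, the electronic energy at B3LYP-D3(BJ)/def2-SVP in the gas phase is 9.3 kcal/mol below the minimum at the reactant end of the path, with C8-C5 at 1.73 Å (bond order 0.94). The path goes on beyond the point at 95% of that stretch: the energy there is still 16.6 kcal/mol above the minimum at the product end of the path. The step has a reaction energy of -25.9 kcal/mol between the minima at the two ends of the path, in electronic energy at B3LYP-D3(BJ)/def2-SVP in the gas phase. The blind forecast that the path would run in one stage holds: the path runs in one stage.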